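Begin at the reactant end of the path, before any bond has started to change. The step as drawn is `C[C:7]1=[C:6](OC(F)(F)F)[C@H:5]2CC[C@@H:2]1[C:4]2=[O:1]>>C[C:7]1=[CH:2]CC[CH:5]=[C:6]1OC(F)(F)F.[C-:4]#[O+:1]`. As drawn, from left to right, this step is a cheletropic loss of carbon monoxide from a cyclic ketone to a diene.

What is the starting molecule? It is the ketone `C[C:7]1=[C:6](OC(F)(F)F)[C@H:5]2CC[C@@H:2]1[C:4]2=[O:1]`, a bicyclic skeleton with C2 and C5 as its bridgehead carbons. Three bridges join these two atoms: the carbonyl carbon C4 alone, the alkene pair C7 and C6, and a pair of methylene carbons. C2, C7, C6, C5 and the two methylene carbons make up a six-membered ring, and C4 is bonded to both C2 and C5. O1 is double-bonded to C4. Each bridgehead carries one hydrogen and is drawn as a stereocentre.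

What sits at the reacting atoms? C7 bears a methyl group. C6 bears a trifluoromethoxy group, attached through its oxygen. C7 is bonded to C2 and C6 is bonded to C5, so the methyl group stands next to C2 and the trifluoromethoxy group stands next to C5. The two bridgeheads therefore have different neighbours as drawn. C4 carries no substituent beyond O1.

Which bonds break? C5-C4 breaks and C2-C4 breaks. These are the two bonds drawn as breaking, and they share the atom C4. No bond forms between atoms that were unbonded in the ketone.

What leaves? C4 and O1 depart as carbon monoxide, `[C-:4]#[O+:1]`, with a formal negative charge on C4 and a formal positive charge on O1. C4-O1 is drawn double in the ketone and triple in this product.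

What becomes of the remaining ring? C5-C6 rises to a double bond. C7-C2 rises to a double bond. C6-C7 drops to a single bond. The result is the diene `C[C:7]1=[CH:2]CC[CH:5]=[C:6]1OC(F)(F)F`, a six-membered ring whose two double bonds are joined through C6-C7. The methyl group stays on C7 and the trifluoromethoxy group stays on C6. The two methylene carbons still link C2 and C5, and the product has no stereocentre.

How far along its path does the saddle point of this step lie, and where does it stand among steps of its class?

Counted from the minimum at the reactant end of the path, the energies are electronic, at B3LYP-D3(BJ)/def2-SVP in the gas phase; how far a bond has come is measured by the share made of its change in Wiberg bond order from end to end of the path. 34.4 kcal/mol is the barrier, +7.0 kcal/mol the reaction energy. At the saddle point C5-C4 measures 2.11 Å (bond order 0.39) and C2-C4 measures 2.07 Å (bond order 0.41). The 333 steps of its class, computed alike, have a median of 58% for how far the two breaking bonds have come at the saddle point, and eight of ten lie between 56% and 60%; here it is 56% on the mean: this step lies at the lower edge of that span. Up to a reaction energy of +28.4 kcal/mol, their median, these steps make up the less uphill half, with saddle points at a median of 57%; the other half at 58%: in this class the two halves do not part clearly; this step is of the less uphill half. The 87 classes computed alike, cut in three by their median reaction energies: in the most downhill third (-107.9 kcal/mol to -31.5 kcal/mol) the classes' saddle points lie at a median of 27%, in the middle third at 39%, in the third at the uphill end (-9.5 kcal/mol to +39.7 kcal/mol) at 51%; this step's class, at +28.4 kcal/mol, is of the last third; for related steps textbooks know this direction, the more downhill the earlier the saddle point, as the Hammond postulate.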